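In `O=c1o[cH:6][cH:9][cH:8][c:3]1Cl`, C3 carries the chlorine and is bonded to the carbonyl carbon of the ring, while C6 is bonded to the ring oxygen. In `CC(=O)[C:4]#[CH:7]`, C4 carries the acetyl group and C7 carries a hydrogen. The step as drawn is `O=c1o[cH:6][cH:9][cH:8][c:3]1Cl.CC(=O)[C:4]#[CH:7]>>CC(=O)[C:4]1=[CH:7][C@@H:6]2OC(=O)[C@@:3]1(Cl)[CH:8]=[CH:9]2`. Two bonds form, C3-C4 and C6-C7. The step drawn here, read from left to right, is a Diels-Alder reaction of a 2-pyrone with an alkyne.

How high is the barrier of this step? What has to be known before that question has an answer? Which kind of energy is meant, and from which starting point is it counted? The level is ωB97M-V/def2-TZVP//B3LYP-D3(BJ)/def2-SVP in the gas phase and the energies are given in electronic energy, unless something else is named; a barrier is counted from the separated molecules. On that convention the saddle point stands at an 18.4 kcal/mol barrier in electronic energy above the separated molecules at ωB97M-V/def2-TZVP//B3LYP-D3(BJ)/def2-SVP in the gas phase.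

What happens once the vibrations enter? With zero-point energy the saddle point stands at a 19.3 kcal/mol barrier in electronic energy with zero-point energy above the separated molecules at ωB97M-V/def2-TZVP//B3LYP-D3(BJ)/def2-SVP in the gas phase. The enthalpy count brings an 18.7 kcal/mol barrier in enthalpy above the separated molecules at ωB97M-V/def2-TZVP//B3LYP-D3(BJ)/def2-SVP in the gas phase. And in free energy? The harmonic treatment yields a 32.6 kcal/mol barrier in free energy (harmonic, 1 atm) above the separated molecules at ωB97M-V/def2-TZVP//B3LYP-D3(BJ)/def2-SVP in the gas phase. The treatment of low modes after Grimme places the entropy of each vibration between that of a harmonic oscillator and that of a free rotor, the closer to the rotor the softer the vibration, while zero-point energy and enthalpy stay harmonic. With that treatment the calculation has a 33.1 kcal/mol barrier in free energy (low modes after Grimme, 1 atm) above the separated molecules at ωB97M-V/def2-TZVP//B3LYP-D3(BJ)/def2-SVP in the gas phase.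

What does the standard state change? The harmonic count in the second standard state brings a 30.7 kcal/mol barrier in free energy (harmonic, 1 M) above the separated molecules at ωB97M-V/def2-TZVP//B3LYP-D3(BJ)/def2-SVP in the gas phase. The low-mode count in that state comes out as a 31.2 kcal/mol barrier in free energy (low modes after Grimme, 1 M) above the separated molecules at ωB97M-V/def2-TZVP//B3LYP-D3(BJ)/def2-SVP in the gas phase.

And the starting point? The two partners also form a complex, the minimum at the reactant end of the path. Counted from there, the saddle point stands at a 24.7 kcal/mol barrier in electronic energy above the complex of the two partners at ωB97M-V/def2-TZVP//B3LYP-D3(BJ)/def2-SVP in the gas phase. How far apart do the two zeros lie? Counted from the complex of the two partners the barrier in electronic energy at B3LYP-D3(BJ)/def2-SVP in the gas phase is 8.7 kcal/mol higher than counted from the separated molecules. The depth of the complex is no sharp number here: in a double-zeta basis close partners borrow each other's basis functions, and that lowers both the complex and the transition state by a few kcal/mol against the separated molecules.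

What does the complex give as a zero in free energy? The harmonic count in the second standard state yields a 27.3 kcal/mol barrier in free energy (harmonic, 1 M) above the complex of the two partners at ωB97M-V/def2-TZVP//B3LYP-D3(BJ)/def2-SVP in the gas phase.

Where does the step lead? The path ends with a -28.0 kcal/mol reaction energy in electronic energy between the minima at the two ends of the path at B3LYP-D3(BJ)/def2-SVP in the gas phase. The same path has a -32.1 kcal/mol reaction energy in electronic energy between the minima at the two ends of the path at ωB97M-V/def2-TZVP//B3LYP-D3(BJ)/def2-SVP in the gas phase.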